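Start with what sits on the reacting atoms of `CC(C)O[C:8]([N:7](C)[CH2:1][CH:4]=[CH2:3])=[CH2:2]`. N7 carries a methyl group, the allyl arm that begins at C1, and the vinylic carbon C8. C8 in turn holds the isopropoxy group through oxygen and is double-bonded to the terminal methylene C2. The allyl arm runs from the methylene C1 through C4 to the terminal methylene C3. Both carbon ends that have to meet, C2 and C3, bear only hydrogens.

Reading the atoms in a line gives C2, C8, N7, C1, C4, C3: two double bonds joined through a two-atom bridge with nitrogen in it. In the product `CC(C)O/[C:8](=[N:7]\C)[CH2:2][CH2:3][CH:4]=[CH2:1]` the connections have been shuffled. C2-C3 forms as the new carbon-carbon bond. N7-C1 breaks, so the allyl arm leaves nitrogen. C8-N7 rises to a double bond, and C2-C8 drops to a single bond. In the allyl piece, C1-C4 rises to a double bond and C4-C3 drops to a single bond. The isopropoxy group stays on C8 and the methyl group stays on N7. The outcome is a methyl-substituted carbon-nitrogen double bond with a butenyl chain hanging from C8.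

At the saddle point the reacting atoms form a ring of six atoms, and the optimised structure has the chair shape. That geometry, like the minima on either side, was found at B3LYP-D3(BJ)/def2-SVP in the gas phase.

How high is the climb to this chair, and what does the shuffle return in energy? A word on conventions comes before any value: what follows is electronic energy at B3LYP-D3(BJ)/def2-SVP in the gas phase wherever nothing else is named, with each barrier counted from the reactant at its lowest located minimum. For the climb, the calculation finds a barrier in electronic energy above the reactant at its lowest located minimum at B3LYP-D3(BJ)/def2-SVP in the gas phase that comes to 33.0 kcal/mol. For the whole change from reactant to product it arrives at a -10.9 kcal/mol reaction energy in electronic energy between the separate, relaxed molecules of the two sides at B3LYP-D3(BJ)/def2-SVP in the gas phase.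

A barrier quoted for this rearrangement is always a barrier at some named level. What do the other levels say for the same step?

Take the Minnesota level to begin with. Its answer for the climb is a barrier in electronic energy above the reactant at its lowest located minimum at M06-2X/6-31G(d)//B3LYP-D3(BJ)/def2-SVP in the gas phase that comes to 34.8 kcal/mol, and in electronic energy in the gas phase, the change from B3LYP-D3(BJ)/def2-SVP to M06-2X/6-31G(d)//B3LYP-D3(BJ)/def2-SVP raises the barrier, counted from the reactant at its lowest located minimum, by 1.8 kcal/mol. The product side comes with a -12.7 kcal/mol reaction energy in electronic energy between the separate, relaxed molecules of the two sides at M06-2X/6-31G(d)//B3LYP-D3(BJ)/def2-SVP in the gas phase.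

Next come the two levels that share a functional name and differ in basis set. With the Pople-type basis the step shows a barrier in electronic energy above the reactant at its lowest located minimum at ωB97X-D/6-311+G(d,p)//B3LYP-D3(BJ)/def2-SVP in the gas phase that comes to 37.1 kcal/mol. Set against the geometry's own level, in electronic energy in the gas phase, the change from B3LYP-D3(BJ)/def2-SVP to ωB97X-D/6-311+G(d,p)//B3LYP-D3(BJ)/def2-SVP raises the barrier, counted from the reactant at its lowest located minimum, by 4.1 kcal/mol. The overall change is a -12.5 kcal/mol reaction energy in electronic energy between the separate, relaxed molecules of the two sides at ωB97X-D/6-311+G(d,p)//B3LYP-D3(BJ)/def2-SVP in the gas phase.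

With the remaining basis, the chair saddle point has a barrier in electronic energy above the reactant at its lowest located minimum at ωB97X-D/def2-TZVP//B3LYP-D3(BJ)/def2-SVP in the gas phase that comes to 37.7 kcal/mol. The rearrangement as a whole carries a -12.3 kcal/mol reaction energy in electronic energy between the separate, relaxed molecules of the two sides at ωB97X-D/def2-TZVP//B3LYP-D3(BJ)/def2-SVP in the gas phase. As for the distance from the starting value, in electronic energy in the gas phase, the change from B3LYP-D3(BJ)/def2-SVP to ωB97X-D/def2-TZVP//B3LYP-D3(BJ)/def2-SVP raises the barrier, counted from the reactant at its lowest located minimum, by 4.7 kcal/mol.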